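Which groups sit on or next to the reacting atoms in `COC(=O)[C:6]1=[C:1](OC(C)=O)[CH2:8][S:9](=O)(=O)[CH2:3]1>>COC(=O)[C:6]([C:1](OC(C)=O)=[CH2:8])=[CH2:3].O=[S:9]=O`?

The step drawn here, read from left to right, is a cheletropic loss of sulfur dioxide from a 3-sulfolene to a diene.

The reactant is a five-membered ring of four carbons and one sulfur, with C6, C1, C8, S9 and C3 in that order round the ring. C1 and C6 share the ring's double bond. C6 bears a methyl ester group, attached through its carbonyl carbon, and C1 bears an acetoxy group, attached through its oxygen. S9 carries two doubly bonded oxygens and stands between two methylene carbons.

How do the two methylene carbons differ? C8 lies next to the carbon with the acetoxy group, and C3 lies next to the carbon with the ester group. Each bears two hydrogens and no other group, and each is bonded to S9. The two carbon-sulfur bonds of the ring therefore differ as drawn.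

Which bonds are lost? Two bonds break, C8-S9 and C3-S9. The ring opens at S9, which departs with both of its oxygens as sulfur dioxide, `O=S=O`.

What becomes of the four carbons left behind? C8-C1 rises to a double bond, C6-C3 rises to a double bond, and C1-C6 drops to a single bond. The new molecule, `[CH2:8]=[C:1](OC(C)=O)[C:6](=[CH2:3])C(=O)OC`, is an open-chain diene with methylene ends at C8 and C3. No bond within the ester or acetoxy groups changes.

Counted from the reactant at its lowest located minimum: electronic energies, gas phase, geometries from B3LYP-D3(BJ)/def2-SVP throughout. The barrier of this step: 33.5 kcal/mol at M06-2X/def2-TZVP; 35.7 kcal/mol at ωB97M-V/def2-TZVP; the move, +2.2 kcal/mol. For that change the class's median is +2.1 kcal/mol over 477 steps computed alike; eight of ten lie between +1.7 kcal/mol and +2.7 kcal/mol; this step lies inside that span. What to allow for on a next step of this class computed alike: 0.6 kcal/mol around the barrier at M06-2X/def2-TZVP with the class's median added, as in eight of ten or more of these steps. On this step itself 33.5 kcal/mol with the median added gives 35.6 kcal/mol, 0.1 kcal/mol from the 35.7 kcal/mol at ωB97M-V/def2-TZVP: within that allowance.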